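Before trusting any barrier for this step, read the structures as drawn. In `[CH:9]#[N+:3][NH-:4]` the carbon C9 bears one hydrogen and is triply bonded to N3, which carries the positive formal charge; N4, next to it, bears one hydrogen and the negative formal charge. In `C[C:5](C#N)=[CH2:2]` the double bond C5-C2 has two unlike ends: C5 holds a methyl group and a cyano group, while C2 is a plain methylene end. The product `C[C@:5]1(C#N)[CH:9]=[N:3][NH:4][CH2:2]1` is a ring of five atoms as drawn.

What has to happen to the bonds? C9-C5 forms and N4-C2 forms. C9-N3 drops to a double bond, and C5-C2 drops to a single bond. C5 ends up with four different neighbours, among them its methyl and cyano groups. At the saddle point the reacting atoms form a ring of five atoms.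

What has to be known before any energy is quoted? The convention comes ahead of the numbers: the level is B3LYP-D3(BJ)/def2-SVP in the gas phase and the energies are given in electronic energy, unless something else is named; a barrier is counted from the separated molecules. The saddle point and the minima on both sides were optimised there, and each of the other levels is a single point on those geometries.

Two questions are open. By how much does the barrier of this one step differ when another level is put on the same structures? And what share of it belongs to the dispersion term?

The dispersion term can be isolated, and at B3LYP-D3(BJ)/def2-SVP, in electronic energy, the D3(BJ) dispersion term lowers the barrier, counted from the separated molecules, by 6.0 kcal/mol.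

What does a change of functional do, with the basis set kept? Here in electronic energy in the gas phase, the change from B3LYP-D3(BJ)/def2-SVP to ωB97X-D/def2-SVP//B3LYP-D3(BJ)/def2-SVP raises the barrier, counted from the separated molecules, by 2.3 kcal/mol.

And with the other basis set as well? For that case in electronic energy in the gas phase, the change from B3LYP-D3(BJ)/def2-SVP to ωB97X-D/def2-TZVP//B3LYP-D3(BJ)/def2-SVP raises the barrier, counted from the separated molecules, by 4.9 kcal/mol.

Now the barriers themselves, in the same order. The starting number, as the calculation gives it, is a barrier in electronic energy above the separated molecules at B3LYP-D3(BJ)/def2-SVP in the gas phase that comes to 4.6 kcal/mol. With the dispersion term left out, the computed result is a barrier in electronic energy above the separated molecules at B3LYP/def2-SVP//B3LYP-D3(BJ)/def2-SVP in the gas phase that comes to 10.6 kcal/mol. The next single point yields a barrier in electronic energy above the separated molecules at ωB97X-D/def2-SVP//B3LYP-D3(BJ)/def2-SVP in the gas phase that comes to 6.9 kcal/mol. The remaining single point delivers a barrier in electronic energy above the separated molecules at ωB97X-D/def2-TZVP//B3LYP-D3(BJ)/def2-SVP in the gas phase that comes to 9.5 kcal/mol.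

How does the energy of the ring product stand against the two separate molecules? That is a separate quantity with its own four values. The geometry's own level returns a reaction energy in electronic energy between the separate, relaxed molecules of the two sides at B3LYP-D3(BJ)/def2-SVP in the gas phase that comes to -58.2 kcal/mol. Stripped of the dispersion term, the model has a reaction energy in electronic energy between the separate, relaxed molecules of the two sides at B3LYP/def2-SVP//B3LYP-D3(BJ)/def2-SVP in the gas phase that comes to -52.5 kcal/mol. After that comes a reaction energy in electronic energy between the separate, relaxed molecules of the two sides at ωB97X-D/def2-SVP//B3LYP-D3(BJ)/def2-SVP in the gas phase that comes to -67.2 kcal/mol. The series closes with a reaction energy in electronic energy between the separate, relaxed molecules of the two sides at ωB97X-D/def2-TZVP//B3LYP-D3(BJ)/def2-SVP in the gas phase that comes to -61.5 kcal/mol.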